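The cyclic sulfinate ester `COc1ccc([C:2]2=[C:3](C)[CH2:9][S@@:1](=O)[O:5][CH2:4]2)cc1` has a six-membered ring running S1, O5, C4, C2, C3, C9. The ring double bond joins C2 and C3. C2 bears a methoxyphenyl group and C3 a methyl group, while C4 and C9 are methylene carbons with no substituent. C4 is bonded to the ring oxygen O5 and C9 to the sulfur S1, and S1 carries one further oxygen outside the ring. Drawn as a reaction, the exo case is `COc1ccc([C:2]2=[C:3](C)[CH2:9][S@@:1](=O)[O:5][CH2:4]2)cc1>>COc1ccc([C:2]([C:3](C)=[CH2:9])=[CH2:4])cc1.O=[S:1]=[O:5]`. The endo case is `COc1ccc([C:2]2=[C:3](C)[CH2:9][S@:1](=O)[O:5][CH2:4]2)cc1>>COc1ccc([C:2]([C:3](C)=[CH2:9])=[CH2:4])cc1.O=[S:1]=[O:5]`. The two drawings start from mirror images and have the same product side, a diene and sulfur dioxide. The configuration drawn at S1 is arbitrary, as either enantiomer can take either path. C9-S1 breaks and C4-O5 breaks. C2-C4 and C9-C3 each rise to a double bond, and C3-C2 drops to a single bond. O5-S1 rises to a double bond in the sulfur dioxide. The bonds that change are the same on both paths. The paths differ by name: one is exo, the other endo.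

The forecaster pictured the two paths as differing in the place of the sulfinyl oxygen at the transition state. That oxygen would lie over the forming diene on the endo path and would point away from it on the exo path. The forecaster reasoned that the sulfur dioxide fragment would mostly decide the order of the two barriers. It judged that the lone pairs of an oxygen over the pi system could engage the growing diene. It also thought that the sulfur lone pair and O5 would settle into a comfortable gauche-like arrangement on the endo path. The forecaster argued that the same effect would favour endo approach in the forward cycloaddition, and that microscopic reversibility would carry it over to the extrusion. The methyl and aryl groups should stay clear of the breaking bonds, since they would sit at internal positions of the diene. The forecaster thought that the aryl ring could turn out of the diene plane to relieve contact with an endo oxygen. It reasoned that the aryl group would strengthen the attraction between the pi system and the sulfinyl group. It also reasoned that the exo path would forgo that attraction and carry a torsional penalty in the ring. The forecaster expected that the endo barrier would lie below the exo barrier, and it guessed the size of that gap as well.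

What follows is electronic energy at ωB97M-V/def2-TZVP on geometries from B3LYP-D3(BJ)/def2-SVP in the gas phase wherever nothing else is named, with each barrier counted from the reactant at its lowest located minimum. The blind forecast that the endo path would have the lower barrier holds: the barrier in electronic energy above the reactant at its lowest located minimum at ωB97M-V/def2-TZVP//B3LYP-D3(BJ)/def2-SVP in the gas phase on the endo path, 23.0 kcal/mol, is lower than that on the exo path, 26.9 kcal/mol. For the size of the separation, the blind forecast of 2.0 kcal/mol for the gap by which the endo path would lie below the other, both barriers taken in electronic energy above the reactant at its lowest located minimum at ωB97M-V/def2-TZVP//B3LYP-D3(BJ)/def2-SVP in the gas phase, came out 1.9 kcal/mol too small, which counts as a hit. With both barriers in hand, the endo path is favoured over the exo path, of the paths computed, and the barrier in electronic energy above the reactant at its lowest located minimum at ωB97M-V/def2-TZVP//B3LYP-D3(BJ)/def2-SVP in the gas phase of the endo path lies 3.9 kcal/mol below that of the exo path.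

The saddle points themselves come next. The bond orders are of Wiberg's kind, in the IAO basis and the charges are IAO charges, at B3LYP-D3(BJ)/def2-SVP. Along the reaction path, the transition state is central in both paths. The comparison opens with what the two structures share: the two paths are about the same in the mean share of their change in bond order that the two breaking bonds have made, the charge on C9, the charge on C4 and the synchronicity, all at the transition state.

The charges on the two ring atoms that leave as sulfur dioxide come next. The exo saddle point shows S1 with a charge of 1.24 e at the exo transition state and O5 with a charge of -0.68 e. The endo saddle point shows S1 with a charge of 1.27 e at the endo transition state and O5 with a charge of -0.70 e. Side by side, the charge on S1 at the endo transition state, 1.27 e, is more positive than that at the exo transition state, 1.24 e.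

Both paths end in the diene and sulfur dioxide as separate molecules. For those end points, the reaction energy in electronic energy between the separate, relaxed molecules of the two sides at ωB97M-V/def2-TZVP//B3LYP-D3(BJ)/def2-SVP in the gas phase on the exo path, 10.8 kcal/mol, and that on the endo path, 10.8 kcal/mol, are about the same. A second pair of barriers comes from the method that supplied the geometries. The barrier in electronic energy above the reactant at its lowest located minimum at B3LYP-D3(BJ)/def2-SVP in the gas phase on the exo path, 21.2 kcal/mol, is higher than that on the endo path, 18.0 kcal/mol.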